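How high is the climb to this ring, and where on the way does the saddle point lie? I start from the drawing: `Clc1ccc([N:2]=[N+:8]=[N-:6])cc1.CO/[CH:3]=[CH:9]/[N+](=O)[O-]>>CO[C@H:3]1[N:6]=[N:8][N:2](c2ccc(Cl)cc2)[C@@H:9]1[N+](=O)[O-]`. The step drawn here, read from left to right, is a 1,3-dipolar cycloaddition of an azide to an alkene. Partner A is `[N-:6]=[N+:8]=[N:2]c1ccc(Cl)cc1`, which bears N2, N6 and N8, and partner B is `CO/[CH:3]=[CH:9]/[N+](=O)[O-]`, which bears C3 and C9.

I walk along the nitrogen chain. N2 carries the chlorophenyl ring, N8 stands in the middle, and N6 is the open end. On the other molecule, C3 carries the methoxy group and C9 carries the nitro group. Now I draw the new links. N2-C9 forms. N6-C3 forms. That closes a ring of five atoms: C3, N6, N8, N2 and C9. C9-C3 drops to a single bond, and N2-N8 drops to a single bond. Three questions stand open. How long are the new bonds at the saddle point? Which partner hands over electrons? What does it cost to bend each partner into shape?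

I take the lengths. The optimised structure has N2-C9 at 2.07 Å and N6-C3 at 2.03 Å at the transition state. For scale, I set the finished ring beside them, with N2-C9 at 1.43 Å at the product end of the path and N6-C3 at 1.48 Å. Now I want bond orders, and I need a definition for them: by bond order is meant the Wiberg bond order in the IAO basis, by charge the IAO charge, at B3LYP-D3(BJ)/def2-SVP. I take each new bond in turn. N2-C9 has covered 36% of the way to its product bond order at the transition state. N6-C3 has covered 44% of the way to its product bond order. The two bonds that end up single show a bond order of 1.39 for N2-N8 and a bond order of 1.34 for C9-C3. So where does the saddle point lie? The transition state is early. And how many stages does the path take? Along the path the bonds change in one stage.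

Now the electrons. Partner B has given up 0.04 e of charge at the transition state, and partner A has taken up 0.04 e of charge at the transition state.

I turn to the energy. The level is ωB97M-V/def2-TZVP//B3LYP-D3(BJ)/def2-SVP in the gas phase, the energies are given in electronic energy and a barrier is counted from the complex of the two partners, unless something else is named. The climb to the saddle point is a barrier that comes to 28.4 kcal/mol above the complex of the two partners, in electronic energy at ωB97M-V/def2-TZVP//B3LYP-D3(BJ)/def2-SVP in the gas phase.

Bending each partner has its own price. The electronic distortion energy of partner A at B3LYP-D3(BJ)/def2-SVP in the gas phase, 26.4 kcal/mol, is larger than that of partner B, 12.9 kcal/mol. Against that stands an electronic interaction energy of -21.9 kcal/mol between the two distorted partners at the transition state at B3LYP-D3(BJ)/def2-SVP in the gas phase. The 26.4 kcal/mol of electronic energy to distort partner A, the 12.9 kcal/mol of electronic energy to distort partner B and the electronic interaction energy of -21.9 kcal/mol between them add up to the barrier of 17.4 kcal/mol in electronic energy above the separated molecules at B3LYP-D3(BJ)/def2-SVP in the gas phase.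

And where does the step end? The path closes with a reaction energy of -21.4 kcal/mol between the minima at the two ends of the path, in electronic energy at ωB97M-V/def2-TZVP//B3LYP-D3(BJ)/def2-SVP in the gas phase.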